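Start with the bonds, class. In `O=[C:9]([NH2:5])[CH2:2][C:7]#[N:6]` two bonds break, N5-H5 and C9-C2, and one new bond, N6-H5, forms. Follow H5 with your finger: it sits on the amide nitrogen N5 and ends up on the nitrile nitrogen N6. What is left when C9-C2 is lost? Two fragments, `[NH:6]=[C:7]=[CH2:2]` and `O=[C:9]=[NH:5]`. The drawn structures show the remaining changes as well. N5-C9 rises to a double bond, C2-C7 rises to a double bond, and the triple bond C7-N6 drops to a double bond. How do the reacting atoms arrange themselves at the saddle point? They form a ring of six atoms: H5, N5, C9, C2, C7 and N6.

The saddle point and the minima on both sides of it were optimised at B3LYP-D3(BJ)/def2-SVP, and every other level you meet today is a single point on those geometries. You now have two questions to carry along. How high is the barrier of this fragmentation? And by how much does the number differ when another level evaluates the same structures?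

You need a convention before any energy: barriers are counted from the minimum at the reactant end of the path; unless something else is named they are given in electronic energy, in the gas phase, at B3LYP-D3(BJ)/def2-SVP.

Take the shifts ahead of the barriers themselves. What does the dispersion term do here? The answer is that at B3LYP-D3(BJ)/def2-SVP, in electronic energy, the D3(BJ) dispersion term moves the barrier, counted from the minimum at the reactant end of the path, by 0.7 kcal/mol, which counts as about the same. Next you go to another level with another basis set, and in electronic energy in the gas phase, the change from B3LYP-D3(BJ)/def2-SVP to M06-2X/def2-TZVP//B3LYP-D3(BJ)/def2-SVP raises the barrier, counted from the minimum at the reactant end of the path, by 5.5 kcal/mol. What about the remaining level? There, in electronic energy in the gas phase, the change from B3LYP-D3(BJ)/def2-SVP to ωB97M-V/def2-TZVP//B3LYP-D3(BJ)/def2-SVP raises the barrier, counted from the minimum at the reactant end of the path, by 6.9 kcal/mol.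

Now write the barriers under one another in your notes: the barrier in electronic energy above the minimum at the reactant end of the path in the gas phase, always with the saddle point and the minima on both sides as optimised at B3LYP-D3(BJ)/def2-SVP, comes to 54.8 kcal/mol at B3LYP-D3(BJ)/def2-SVP, 55.5 kcal/mol at B3LYP/def2-SVP, 60.3 kcal/mol at M06-2X/def2-TZVP and 61.8 kcal/mol at ωB97M-V/def2-TZVP.

One thing is still open: where do the products lie relative to the reactant? The geometry's own level yields a reaction energy in electronic energy between the minima at the two ends of the path at B3LYP-D3(BJ)/def2-SVP in the gas phase that comes to 34.8 kcal/mol. Leaving out the dispersion term, you find a reaction energy in electronic energy between the minima at the two ends of the path at B3LYP/def2-SVP//B3LYP-D3(BJ)/def2-SVP in the gas phase that comes to 33.0 kcal/mol. The next single point gives a reaction energy in electronic energy between the minima at the two ends of the path at M06-2X/def2-TZVP//B3LYP-D3(BJ)/def2-SVP in the gas phase that comes to 37.1 kcal/mol. Your final entry is a reaction energy in electronic energy between the minima at the two ends of the path at ωB97M-V/def2-TZVP//B3LYP-D3(BJ)/def2-SVP in the gas phase that comes to 37.2 kcal/mol.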